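Two drawings, and I read them. The formyl member is `O=C[C@@H:8]1[CH:6]=[CH:3][O:5]1`; the trimethylsilyl member is `C[Si](C)(C)[C@H:8]1[CH:6]=[CH:3][O:5]1`. Each is a four-membered ring of one oxygen and three carbons. O5 links C3 and C8, and C3 and C6 share the ring's double bond. C8 is the ring atom that differs: it carries the formyl group in one member and the trimethylsilyl group in the other.

Now the step. The formyl member goes `O=C[C@@H:8]1[CH:6]=[CH:3][O:5]1>>O=C/[CH:8]=[CH:6]/[CH:3]=[O:5]`, and the trimethylsilyl member goes `C[Si](C)(C)[C@H:8]1[CH:6]=[CH:3][O:5]1>>C[Si](C)(C)/[CH:8]=[CH:6]/[CH:3]=[O:5]`. I read the changes off the two sides. O5-C8 breaks, and the ring opens to a chain. O5-C3 rises to a double bond. C6-C8 rises to a double bond. C3-C6 drops to a single bond. The varied group sits on C8, one end of the bond that breaks.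

I write down what is open. What happens to the barrier when one group replaces the other? How long is O5-C8 at each saddle point? What charge stands on each end of that bond? Where does each step end?

I need energies now. All of them follow one convention: barriers are counted from the reactant at its lowest located minimum; unless something else is named they are given in electronic energy, in the gas phase, at ωB97M-V/def2-TZVP//B3LYP-D3(BJ)/def2-SVP. In the calculation, from the trimethylsilyl member to the formyl member the barrier in electronic energy above the reactant at its lowest located minimum at ωB97M-V/def2-TZVP//B3LYP-D3(BJ)/def2-SVP in the gas phase goes up by 2.8 kcal/mol, from 28.3 kcal/mol to 31.1 kcal/mol.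

I go to the two saddle points and keep them side by side. For what comes next, bond orders are Wiberg bond orders in the IAO basis and charges are IAO charges, at B3LYP-D3(BJ)/def2-SVP. I start with the bond that breaks. In the optimised structures, O5-C8 at the transition state of the formyl member, 1.95 Å, is shorter than that bond at the transition state of the trimethylsilyl member, 2.00 Å. I stay on that bond and ask about its carbon end, the atom that carries the group. By the calculation, the charge on C8 at the transition state of the formyl member, 0.03 e, is more positive than that at the transition state of the trimethylsilyl member, -0.18 e. Then the oxygen end. There, the charge on O5 at the transition state of the formyl member, -0.39 e, is more positive than that at the transition state of the trimethylsilyl member, -0.43 e.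

Where does each saddle point stand along its path? Computed along the path, the transition state is central in both members.

Now the end of the step. I compare the open chains with the rings. The reaction energy in electronic energy between the separate, relaxed molecules of the two sides at ωB97M-V/def2-TZVP//B3LYP-D3(BJ)/def2-SVP in the gas phase for the trimethylsilyl member, -27.5 kcal/mol, and that for the formyl member, -26.7 kcal/mol, are about the same.

One comparison remains, the barriers from the structure optimisation itself. The barrier in electronic energy above the reactant at its lowest located minimum at B3LYP-D3(BJ)/def2-SVP in the gas phase for the trimethylsilyl member, 25.4 kcal/mol, is lower than that for the formyl member, 27.0 kcal/mol.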